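`CCC[C:4](=[O:2])[N:1](C)[SiH:5](C)C>>CCC/[C:4]([O:2][SiH:5](C)C)=[N:1]\C`

`C[N:1]([CH:4]=[O:2])[SiH:5](C)C>>C/[N:1]=[CH:4]/[O:2][SiH:5](C)C`

One class holds both reactions shown: taken from left to right as drawn, either one is a 1,3-shift of a silyl group from nitrogen to oxygen.

The propyl member and the hydrogen member have the same reacting core. On the left-hand side of each stands a silyl amide: N1 carries a methyl group and a dimethylsilyl group, attached through Si5, and N1 is joined to C4, which is double-bonded to O2. On the right-hand side of each stands the silyl imidate built from the same atoms, with the dimethylsilyl group now on O2. Across the arrow, the Si5-O2 bond forms and the Si5-N1 bond breaks. N1-C4 rises to a double bond, and C4-O2 drops to a single bond. One group separates the two members, and it is the one on C4. In the propyl member that group is a propyl chain; in the hydrogen member it is a lone hydrogen atom. On both sides of each reaction the group is attached directly to C4, the atom shared by N1-C4 and C4-O2. That places its point of attachment next to N1 and O2, and two bonds from Si5 on either side.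

A reaction energy is, for both members, the difference between the reactant and the product, each at its lowest located minimum, left-hand side subtracted from right-hand side; what is compared throughout is the electronic reaction energy in the gas phase; a difference of 1.0 kcal/mol or less is too close to call; above that, the lower reaction energy is the more negative or less positive one; structures are not part of the comparison: reactants and products are those optimised at B3LYP-D3(BJ)/def2-SVP for both levels.

The propyl member has a reaction energy of 5.4 kcal/mol at B3LYP/def2-SVP, the hydrogen member one of 3.4 kcal/mol; the two differ by 2.0 kcal/mol, with the hydrogen member the lower.

At B3LYP-D3(BJ)/def2-SVP the reaction energy of the propyl member is 5.9 kcal/mol and that of the hydrogen member 4.7 kcal/mol: a difference of 1.2 kcal/mol, and the hydrogen member lies lower.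

The difference, the hydrogen member's reaction energy less the propyl member's, is itself a reaction energy: that of a formal exchange, the hydrogen member's reaction run forwards and the propyl member's run backwards.

The shifts from B3LYP/def2-SVP to B3LYP-D3(BJ)/def2-SVP are +0.5 kcal/mol (the propyl member) and +1.3 kcal/mol (the hydrogen member); the difference reads -2.0 kcal/mol at B3LYP/def2-SVP and -1.2 kcal/mol at B3LYP-D3(BJ)/def2-SVP and so changes by 0.8 kcal/mol.

The count for this class covers 244 pairs built from 171 reactions: the median shift of a reaction energy is 1.9 kcal/mol in size, the median change of a difference 0.2 kcal/mol; eight in ten differences change by 0.5 kcal/mol or less; a lower member is named at B3LYP/def2-SVP in 115 pairs; at B3LYP-D3(BJ)/def2-SVP that member stays lower in 104, gives way in none, and the call is too close in 11; the pairs counted for the class include this pair.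

Looking ahead to the next pair of this class, take the difference as it stands at B3LYP/def2-SVP and use that value at B3LYP-D3(BJ)/def2-SVP: eight pairs out of ten stay within 0.5 kcal/mol; the ranking is kept in 104 of 115 ranked pairs; for a single reaction energy the median shift is 1.9 kcal/mol: at least twice a difference's 0.2 kcal/mol; the accuracy of either level is not what these counts test.

Carried over unchanged, this pair's difference would be off by 0.8 kcal/mol, outside the 0.5 kcal/mol allowed; and the hydrogen member keeps the lower reaction energy from B3LYP/def2-SVP to B3LYP-D3(BJ)/def2-SVP.

How often such an estimate holds was counted on some computed cases of the class; for further cases it may hold less often.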